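`C/[C:9]([C:1](C(F)(F)F)=[CH2:6])=[CH:7]/[CH3:2]`

A: On C1 sits the trifluoromethyl group, and C1 also carries the methylene end C6. Its neighbour C9 bears a methyl group, and C7 carries the methyl carbon C2. The reaction is `C/[C:9]([C:1](C(F)(F)F)=[CH2:6])=[CH:7]/[CH3:2]>>C/[C:9](=[C:1](\C(F)(F)F)[CH3:6])[CH:7]=[CH2:2]`.

B: Which bonds change as drawn?

A: H2 leaves C2 and ends on C6, so the H2-C2 bond breaks and the H2-C6 bond forms. In the drawing, C2-C7 rises to a double bond and C9-C1 rises to a double bond. C7-C9 drops to a single bond and C1-C6 drops to a single bond.

B: The step drawn here, read from left to right, is a [1,5]-sigmatropic hydrogen shift.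

A: Agreed. What would the trifluoromethyl group do to the climb?

B: The forecaster reasoned that it would pull electron density from C6, the carbon receiving the hydrogen. It expected a barrier slightly above that of the unsubstituted parent.

A: And the far end of the path?

B: The forecaster argued that the count of alkyl substituents would stay the same and that the driving force should be small. The forecaster concluded that the tetrasubstituted C9-C1 double bond would leave the step close to thermoneutral and slightly downhill.

A: Then let us fix what the word barrier means. Here the level is ωB97M-V/def2-TZVP//B3LYP-D3(BJ)/def2-SVP in the gas phase, energies are told in electronic energy and a barrier is measured from the reactant at its lowest located minimum, save where something else is named.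

B: So what stands at the start of the ladder?

A: The calculation finds a 38.8 kcal/mol barrier above the reactant at its lowest located minimum, in electronic energy at ωB97M-V/def2-TZVP//B3LYP-D3(BJ)/def2-SVP in the gas phase. The blind forecast of 37.0 kcal/mol for the barrier in electronic energy above the reactant at its lowest located minimum at ωB97M-V/def2-TZVP//B3LYP-D3(BJ)/def2-SVP in the gas phase lies 1.8 kcal/mol under the calculated value and counts as a hit.

B: And once the vibrations enter?

A: The next rung is a 36.2 kcal/mol barrier above the reactant at its lowest located minimum, in electronic energy with zero-point energy at ωB97M-V/def2-TZVP//B3LYP-D3(BJ)/def2-SVP in the gas phase. The enthalpy of activation is the difference in enthalpy between the saddle point and the reactant, the heat taken up at constant pressure on the way to the saddle point. For this step the ladder continues with a 35.5 kcal/mol barrier above the reactant at its lowest located minimum, in enthalpy at ωB97M-V/def2-TZVP//B3LYP-D3(BJ)/def2-SVP in the gas phase.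

B: Then the free energy.

A: Here the step has a 37.1 kcal/mol barrier above the reactant at its lowest located minimum, in free energy (harmonic, 1 atm) at ωB97M-V/def2-TZVP//B3LYP-D3(BJ)/def2-SVP in the gas phase.

B: What about the low modes?

A: Their treatment brings a 36.8 kcal/mol barrier above the reactant at its lowest located minimum, in free energy (low modes after Grimme, 1 atm) at ωB97M-V/def2-TZVP//B3LYP-D3(BJ)/def2-SVP in the gas phase.

B: And the standard state?

A: Changing it gives a 37.1 kcal/mol barrier above the reactant at its lowest located minimum, in free energy (harmonic, 1 M) at ωB97M-V/def2-TZVP//B3LYP-D3(BJ)/def2-SVP in the gas phase. The same change with the low modes treated gives a 36.8 kcal/mol barrier above the reactant at its lowest located minimum, in free energy (low modes after Grimme, 1 M) at ωB97M-V/def2-TZVP//B3LYP-D3(BJ)/def2-SVP in the gas phase.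

B: Where does the step lead?

A: The path ends with a reaction energy that comes to 1.7 kcal/mol between the minima at the two ends of the path, in electronic energy at ωB97M-V/def2-TZVP//B3LYP-D3(BJ)/def2-SVP in the gas phase.

B: And at the geometry level?

A: That level has a reaction energy that comes to 2.0 kcal/mol between the minima at the two ends of the path, in electronic energy at B3LYP-D3(BJ)/def2-SVP in the gas phase.

B: Counting from lowest minimum to lowest minimum?

A: That count yields a reaction energy that comes to 0.3 kcal/mol between the reactant and the product, each at its lowest located minimum, in electronic energy at ωB97M-V/def2-TZVP//B3LYP-D3(BJ)/def2-SVP in the gas phase. The blind forecast of -2.0 kcal/mol for the reaction energy in electronic energy between the reactant and the product, each at its lowest located minimum at ωB97M-V/def2-TZVP//B3LYP-D3(BJ)/def2-SVP in the gas phase lies 2.3 kcal/mol under the calculated value.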